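Look at what sits on and next to the reacting atoms in this step: `FC(F)(F)C/[C:2](=[O+:4]/[O-:1])[CH2:5]C(F)(F)F>>FC(F)(F)C/[C:2]([O:4][OH:1])=[CH:5]\C(F)(F)F`. The step drawn here, read from left to right, is a 1,4-shift of a hydrogen from the syn alkyl group of a carbonyl oxide to its end oxygen.

What do you have on the left? You have a carbonyl oxide with C2 as its carbonyl carbon. C2 is double-bonded to O4, which carries the formal positive charge, and O4 is bonded to O1, which carries the formal negative charge. Two methylene groups sit on C2, and each of them bears a trifluoromethyl group. One of these methylene carbons is C5, and it holds H5, a second hydrogen and its trifluoromethyl group. And on the right? You have a hydroperoxide with no formal charges, its O1 carrying the former H5 and its O4 bonded to C2. Which bonds change? H5-O1 forms and H5-C5 breaks, as H5 passes from C5 to O1. C5-C2 rises to a double bond, and C2-O4 drops to a single bond. On the right, C5 is left with one hydrogen beside its trifluoromethyl group.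

Every barrier is taken from the reactant at its lowest located minimum; no structure was relaxed in a solvent model: each such model acts on the gas-phase geometries as they are; every barrier here is an electronic energy at B3LYP-D3(BJ)/def2-SVP. For this step a barrier of 13.9 kcal/mol in the gas phase stands beside one of 14.8 kcal/mol in a conductor-like polarizable continuum model of toluene, a shift of +0.9 kcal/mol with the change of medium. Looking at all 62 counted steps of this class, the barrier shifts by a median of +1.0 kcal/mol, in eight of ten steps by +0.5 kcal/mol to +1.6 kcal/mol; this step, itself counted, lies within that span. Where a further step of this class comes in, add 1.0 kcal/mol to the value in the gas phase, and the result estimates that step's barrier in the conductor-like model of toluene, the margin being 0.6 kcal/mol (so far does the span reach from its median); what the margin covers is the shift's spread among the counted steps, not a model's error; with 0.6 kcal/mol of margin on 1.0 kcal/mol, eight cases of ten share the sign of the shift, while its size runs from +0.5 kcal/mol to +1.6 kcal/mol. Worked through for this step, 13.9 kcal/mol plus 1.0 kcal/mol equals 14.9 kcal/mol; the barrier computed in the conductor-like model of toluene is 14.8 kcal/mol, so that 0.1 kcal/mol lies between the two, inside the margin; the barrier in the gas phase, left as it is, lies 0.9 kcal/mol from the value computed in the conductor-like model of toluene.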